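`[Au+:3]<-1(<-[P:5](C(C)C)(C(C)C)C(C)C)<-[C:2](C[NH:6][C:7](=[O:1])[C@@H](C)N2C(S/C(=C\c3ccc(OC)cc3)C2=[O:4])=S)#[CH:8]1`

On both sides of the step the gold atom Au3 stays bonded to P5, and the sulfur-bearing ring with its methoxyphenyl-substituted alkene stays attached to the chain at the carbon that carries a methyl group. The step reads `[Au+:3]<-1(<-[P:5](C(C)C)(C(C)C)C(C)C)<-[C:2](C[NH:6][C:7](=[O:1])[C@@H](C)N2C(S/C(=C\c3ccc(OC)cc3)C2=[O:4])=S)#[CH:8]1>>[Au:3](/[CH:8]=[C:2]1\C[NH+:6]=[C:7]([O:1]1)[C@@H](C)N1C(S/C(C1=[O:4])=C\c1ccc(OC)cc1)=S)<-[P:5](C(C)C)(C(C)C)C(C)C`. At the start Au3 holds P5 and the alkyne carbons C2 and C8; at the end it holds P5 and the vinyl carbon C8, and a ring of C2, O1, C7, the nitrogen and the methylene carbon has closed. What happens here is the attack of an amide oxygen on an alkyne bound to gold. An arrow in the drawing marks a ligand atom that lends electrons to the metal, and arrows from neighbouring carbons stand together for one side-on hold. The ligands of Au3 at the start include triisopropylphosphine. The source of energies and coordinates is OrbMol v2, which is a neural network potential. By the drawing, C2-O1 forms, and Au3-C2 breaks. This is one step of the cycle, from a complex taken as already formed. The complex is a cation with one charge, taken without a counterion.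

The forecaster had the drawing, the kind of step, the method and a note on the starting form, and no number. The forecaster took the trialkylphosphine as a strong donor that left the cationic gold still able to activate the terminal alkyne, and reasoned that the metal slipped easily toward the unsubstituted C8, leaving the internal C2 open to attack. It judged that the short tether and good angle of approach promised a new ring with little strain. The forecaster counted O1 as a good neutral nucleophile, fed by its nitrogen, with the electron-poor thioxo ring on the alpha carbon taking a little of that donation away. The start also had to give up any stabilising contact between the folded chain and the cation, with no outside help in the gas phase, and the forecaster settled on a modest barrier. It reasoned that a strong carbon-gold bond, a delocalised oxazolinium ring and a new carbon-oxygen sigma bond made from an alkyne pi bond pointed clearly downhill. It expected a downhill step to imply a fairly early saddle, with C2-O1 still long and Au3-C2 stretched as the metal slipped toward C8.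

At the saddle point C2-O1 is 2.18 Å, after the step 1.47 Å, and on C2-O1 at the saddle the forecaster said 2.05 Å, which is 0.13 Å too short. At the transition state Au3-C2 is 2.67 Å; it is 2.33 Å before the step and 3.01 Å after the step, and the guess of 2.60 Å for Au3-C2 at the transition state came out 0.07 Å too short. Au3-C8 moves from 2.26 Å through 2.13 Å in the transition structure to 2.06 Å. The angle Au3-C8-C2 moves from 78° through 101° at the saddle to 125°. At the saddle point C8-C2 measures 1.24 Å; it is 1.22 Å before the step and 1.31 Å after the step. O1-C7 reads 1.23 Å at the transition state, against 1.22 Å before the step and 1.29 Å after the step. The angle P5-Au3-C8 goes from 174° in the transition structure to 178° after the step. OrbMol v2 was fitted to ωB97M-V/def2-TZVPD; a small network trained at this level on similar steps corrected the electronic energies. H6 sits on the nitrogen and O4 on the sulfur-bearing ring: the contact H6···O4 passes from 1.8 Å through 1.9 Å in the transition structure to 1.8 Å. Gas-phase electronic energy is meant, measured from the first minimum. The step climbs a 14.3 kcal/mol barrier. One initial conformer lies behind the barrier. The forecast of 11.0 kcal/mol for the barrier ended up 3.3 kcal/mol too low. Counted from the start, the final form is 2.3 kcal/mol lower, and for end minus start the guess stood at -12.0 kcal/mol, 9.7 kcal/mol too low. That leaves 16.6 kcal/mol for the reverse step.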